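A: Two bonds carry the change in `C[C:3]([CH3:1])=[C:4](C)[C:2](C1CC1)=[O:7]>>C[C:3](=[CH2:1])/[C:4](C)=[C:2](/C1CC1)[OH:7]`: H1-O7 forms and H1-C1 breaks.

B: So H1 leaves the methyl carbon C1 and ends on the carbonyl oxygen O7. What happens along the chain between them?

A: The chain runs C1, C3, C4, C2, O7. C1-C3 rises to a double bond. C3-C4 drops to a single bond. C4-C2 rises to a double bond. C2-O7 drops to a single bond. The cyclopropyl ring on C2 and the remaining methyl groups stand on both sides of the arrow.

B: What do we call this step?

A: The step drawn here, read from left to right, is a [1,5] sigmatropic shift of hydrogen from a methyl group, cis to the carbonyl group, to the oxygen of an enone or enal, giving a dienol.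

B: Then two questions are open. How high is the saddle point, and does "the barrier" stay one number when the kind of energy changes?

A: To fix terms, here the level is ωB97M-V/def2-TZVP//B3LYP-D3(BJ)/def2-SVP in the gas phase, energies are told in electronic energy and a barrier is measured from the reactant at its lowest located minimum, save where something else is named. On that footing, the hydrogen shift has a 29.9 kcal/mol barrier at ωB97M-V/def2-TZVP//B3LYP-D3(BJ)/def2-SVP in the gas phase, in electronic energy, above the reactant at its lowest located minimum.

B: Now bring in the zero-point energy. Where does the saddle point stand?

A: The calculation puts it at a 27.1 kcal/mol barrier at ωB97M-V/def2-TZVP//B3LYP-D3(BJ)/def2-SVP in the gas phase, in electronic energy with zero-point energy, above the reactant at its lowest located minimum.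

B: And with the thermal terms of enthalpy?

A: Next comes a 26.4 kcal/mol barrier at ωB97M-V/def2-TZVP//B3LYP-D3(BJ)/def2-SVP in the gas phase, in enthalpy, above the reactant at its lowest located minimum.

B: What about free energy?

A: The same saddle point has a 28.4 kcal/mol barrier at ωB97M-V/def2-TZVP//B3LYP-D3(BJ)/def2-SVP in the gas phase, in free energy (harmonic, 1 atm), above the reactant at its lowest located minimum.

B: And once the low modes are treated differently?

A: The step then has a 27.8 kcal/mol barrier at ωB97M-V/def2-TZVP//B3LYP-D3(BJ)/def2-SVP in the gas phase, in free energy (low modes after Grimme, 1 atm), above the reactant at its lowest located minimum.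

B: That leaves the standard state. What is it, exactly?

A: The standard state of a free energy for dissolved species is the reference concentration at which every species is taken to stand. With the harmonic treatment, the step has a 28.4 kcal/mol barrier at ωB97M-V/def2-TZVP//B3LYP-D3(BJ)/def2-SVP in the gas phase, in free energy (harmonic, 1 M), above the reactant at its lowest located minimum. With the Grimme treatment, it has a 27.8 kcal/mol barrier at ωB97M-V/def2-TZVP//B3LYP-D3(BJ)/def2-SVP in the gas phase, in free energy (low modes after Grimme, 1 M), above the reactant at its lowest located minimum.

B: How large is that last shift, counted from the bare electronic value?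

A: Going from electronic energy to free energy (low modes after Grimme, 1 M) at B3LYP-D3(BJ)/def2-SVP in the gas phase lowers the barrier, counted from the reactant at its lowest located minimum, by 2.1 kcal/mol.

B: Where does the step lead?

A: The step has a 12.1 kcal/mol reaction energy at B3LYP-D3(BJ)/def2-SVP in the gas phase, in electronic energy, between the minima at the two ends of the path. The path shows an 11.6 kcal/mol reaction energy at ωB97M-V/def2-TZVP//B3LYP-D3(BJ)/def2-SVP in the gas phase, in electronic energy, between the minima at the two ends of the path.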